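Three groups sit on one nitrogen of this substituted urea: a methyl group, an ethoxy group joined through its oxygen, and the carbonyl carbon, which also carries an amino group. The step as drawn is `C[N:9]([O:3][CH2:1]C)[C:4](N)=O>>C[N+:9]([O-:3])([C:4](N)=O)[CH2:1]C`. What changes in this step is this: a carbon-nitrogen bond forms and a carbon-oxygen bond breaks; the class of this step holds steps that start from one molecule, taken from two public data sets and computed anew, that share one pattern of such changes with it. Of a structure only the changing bonds, and which of them have an atom in common, decide on membership; 10 non-hydrogen atoms is the largest member's size. In the reactant, `C[N:9]([O:3][CH2:1]C)[C:4](N)=O`, the substituted nitrogen is N9, the ethoxy oxygen is O3 and the carbonyl carbon is C4. C1 is the methylene carbon of the ethyl group; it bears two hydrogens and a methyl group, and its fourth bond goes to O3. O3 is neutral and has two neighbours, C1 and N9. N9 is neutral as well and bears three substituents. C1-O3 breaks and C1-N9 forms. Both changes take place at C1, so the ethyl group passes from O3 to N9, the atom next to O3. The product, `C[N+:9]([O-:3])([C:4](N)=O)[CH2:1]C`, has the new bond C1-N9: N9 now bears four substituents and a formal positive charge, and O3, with N9 as its sole neighbour, bears a formal negative charge. The two formal charges stand on adjacent atoms, and the product is an amine oxide. The two barriers told here count from the minimum at the reactant end of the path; in this class one molecule passes through the saddle point; all at B3LYP-D3(BJ)/def2-SVP in the gas phase, the geometries and harmonic frequencies too. To the electronic barrier is added the change in zero-point energy, the energy that a molecule's vibrations keep even at absolute zero. For this step the calculation gives 79.0 kcal/mol in electronic energy and 76.8 kcal/mol with zero-point energy: its correction is -2.2 kcal/mol. -1.9 kcal/mol is the median correction over 111 of the class's steps, and -2.2 kcal/mol to -1.4 kcal/mol holds four in five of them; the step told here lies at the lower end of that range. An estimate for a further step of the class: its electronic barrier with 1.9 kcal/mol taken off, give or take 0.5 kcal/mol; at least four counted steps in five bear that out. Here: 77.1 kcal/mol with the median correction, 76.8 kcal/mol by the calculation: 0.3 kcal/mol apart, inside the margin.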